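As drawn, the step reads `CCC[C:8]1([C:6](=[O:9])[N-:2][Cl:4])CC1>>CCC[C:8]1([N:2]=[C:6]=[O:9])CC1.[Cl-:4]`. On the left, N2 is the anionic nitrogen, bonded to Cl4 and to the carbonyl carbon C6, which bears O9. C6 is attached to C8, and C8 has four carbon neighbours: C6, a propyl chain and two ring methylene carbons. The ring in the reactant has three members, and it stands unchanged on the right of the drawing, as does the propyl chain. As drawn, from left to right, this step is a Hofmann rearrangement of an N-haloamide anion to an isocyanate and a halide ion. The reactant is a single anion, and the right side holds two species, `CCCC1(N=C=O)CC1` and `[Cl-]`.

Reading the two sides against each other, C8-N2 forms, while C8-C6 and N2-Cl4 break. C6-N2, single on the left, is double on the right, and O9 stays on C6 on both sides. C8 thus trades C6 for N2 as a bonded partner, and N2 trades Cl4 for C8. The drawing fixes these changes; it leaves open where on the path each of them happens and at what energy.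

By bond order is meant the Wiberg bond order in the IAO basis. Unless the sentence names something else, read every energy as electronic energy at B3LYP-D3(BJ)/ma-def2-SVP (with p functions on hydrogen) in a conductor-like polarizable continuum model of water and every barrier as measured from the minimum at the reactant end of the path; the geometries were optimised in that medium too.

The atom to watch on the climb is N2, which holds Cl4 and has C8 as its coming neighbour. The point at 26% of the stretch of the path in which the bonds change has an electronic energy at B3LYP-D3(BJ)/ma-def2-SVP (with p functions on hydrogen) in a conductor-like polarizable continuum model of water of 12.0 kcal/mol above the minimum at the reactant end of the path, with 2.13 Å for C8-N2 (bond order 0.18), 1.60 Å for C8-C6 (0.74), 2.33 Å for N2-Cl4 (0.48). Where does the transition state lie? The transition state comes at 34% of the stretch of the path in which the bonds change. How far have the three forming and breaking bonds come there? The three forming and breaking bonds have made 41% of their change in bond order at the transition state, on average: by that measure (under 40% early, over 60% late) it is central; where it lies on the way, in per cent of the stretch, is another measure. How high is that point? The calculation gives a barrier of 13.0 kcal/mol above the minimum at the reactant end of the path, in electronic energy at B3LYP-D3(BJ)/ma-def2-SVP (with p functions on hydrogen) in a conductor-like polarizable continuum model of water, alongside a barrier of 20.3 kcal/mol above the minimum at the reactant end of the path, in electronic energy at ωB97M-V/def2-TZVP//B3LYP-D3(BJ)/ma-def2-SVP (with p functions on hydrogen) in a conductor-like polarizable continuum model of water.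

Do the bonds change together or one after the other? Along the path N2-Cl4 changes before C8-N2, and along the path N2-Cl4 changes before C8-C6. N2-Cl4 has made half of its change by 27% of the stretch of the path in which the bonds change, C8-C6 has made half of its change by 46% of that stretch, and C8-N2 has made half of its change by 50% of that stretch. Along the path the bonds change in one stage.

The atom to look at next is C8, bonded to C6 on the left of the drawing and to N2 on the right. The point at 50% of the stretch of the path in which the bonds change has an electronic energy at B3LYP-D3(BJ)/ma-def2-SVP (with p functions on hydrogen) in a conductor-like polarizable continuum model of water of 6.9 kcal/mol above the minimum at the reactant end of the path, with 1.86 Å for C8-N2 (bond order 0.50), 1.77 Å for C8-C6 (0.40), 2.64 Å for N2-Cl4 (0.07). From the point at 50% of that stretch the energy has 53.6 kcal/mol yet to fall to the minimum at the product end of the path. The whole step comes with a -46.7 kcal/mol reaction energy between the minima at the two ends of the path, in electronic energy at B3LYP-D3(BJ)/ma-def2-SVP (with p functions on hydrogen) in a conductor-like polarizable continuum model of water. B3LYP-D3(BJ)/ma-def2-SVP puts this step's reaction energy too low: on the same geometries ωB97M-V/def2-TZVP gives -38.8 kcal/mol.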